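`CC(C)(C)/[CH:3]=[CH:7]/[CH2:1][N+:4](C)(C)[O-:8]>>CC(C)(C)[C@H:3]([CH:7]=[CH2:1])[O:8][N:4](C)C`

`C[N+:4](C)([O-:8])[CH2:1]/[CH:7]=[CH:3]/c1cccc(F)c1>>C[N:4](C)[O:8][C@@H:3](c1cccc(F)c1)[CH:7]=[CH2:1]`

Each of the two reactions drawn here, read from left to right, is a [2,3]-Meisenheimer rearrangement of an allylic amine oxide.

The two structures differ in one group, the one on C3: a tert-butyl group in the tert-butyl member, a 3-fluorophenyl group in the 3-fluorophenyl member. The rest of the two reactants is the same. N4 bears a positive formal charge and is bonded to two methyl groups, to the negatively charged O8 and to the methylene carbon C1. C1 is bonded to C7, and C7 is joined to C3 by a double bond, which places the amine oxide nitrogen on an allylic chain. In both reactions C3-O8 forms and C1-N4 breaks, while C3-C7 drops to a single bond and C7-C1 rises to a double bond. O8 stays bonded to N4. The varied group stands directly on C3, an atom that gains a bond to O8. In the 3-fluorophenyl member, the fluorine occupies the meta position of the ring relative to the ring carbon bonded to C3. Each product carries no formal charges. Its N4 bears two methyl groups and is bonded to O8, and O8 is bonded to C3. C3 is a stereocentre bearing one hydrogen, the varied group and a vinyl group made up of C7 and the terminal methylene C1.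

The kind of energy and the medium stay the same throughout: electronic energy, in the gas phase; two barriers that lie 1.0 kcal/mol or less apart count as too close to call; a barrier means, for both members, the height above the reactant at its lowest located minimum; no structure is optimised anew for either level: the geometries are those of B3LYP-D3(BJ)/def2-SVP.

For the tert-butyl member the barrier at B3LYP/def2-SVP is 11.7 kcal/mol, for the 3-fluorophenyl member it is 10.1 kcal/mol; between the two lies a gap of 1.6 kcal/mol, the 3-fluorophenyl member being the lower.

At B3LYP-D3(BJ)/def2-SVP, the tert-butyl member has a barrier of 9.6 kcal/mol and the 3-fluorophenyl member one of 9.2 kcal/mol; with 0.4 kcal/mol between the two, the barriers are too close to call.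

Going from B3LYP/def2-SVP to B3LYP-D3(BJ)/def2-SVP, the barrier of the tert-butyl member moves by -2.1 kcal/mol, that of the 3-fluorophenyl member by -0.9 kcal/mol; taken as the 3-fluorophenyl member's barrier less the tert-butyl member's, the gap is -1.6 kcal/mol at B3LYP/def2-SVP and -0.4 kcal/mol at B3LYP-D3(BJ)/def2-SVP, a move of 1.2 kcal/mol.

Across 40 counted pairs of 31 reactions in this class, the median size of a barrier's move is 0.9 kcal/mol, that of a gap's move 0.3 kcal/mol; 0.5 kcal/mol or less holds for eight of ten gaps; counted over the 22 pairs whose gap is called at B3LYP/def2-SVP: the same order at B3LYP-D3(BJ)/def2-SVP in 17, the other order in none, too close to call in 5; this pair is among those counted.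

When a further pair of the class is taken up, what the gap is at B3LYP/def2-SVP serves as the estimate at B3LYP-D3(BJ)/def2-SVP, and 0.5 kcal/mol is what eight of ten keep within; the barriers themselves move at least twice as far: 0.9 kcal/mol in the median against 0.3 kcal/mol; none of these numbers says how accurate either level is.

This pair's gap moves by 1.2 kcal/mol, beyond the 0.5 kcal/mol that eight of ten keep; the pair's order, called at B3LYP/def2-SVP, comes too close to call at B3LYP-D3(BJ)/def2-SVP.

How often such an estimate holds was counted on some computed cases of the class; for further cases it may hold less often.

The barriers are better taken from ωB97M-V/def2-TZVP, which on the same geometries gives 20.6 kcal/mol for the tert-butyl member and 20.4 kcal/mol for the 3-fluorophenyl member.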